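`C[CH:2]=[N+:5]=[N-:7].COC[C:9]#[N:6]`

Question: how high is the barrier of this step, and what does the number depend on?

The ring in which the bonds change holds five atoms, C2, N5, N7, N6 and C9, in the reaction `C[CH:2]=[N+:5]=[N-:7].COC[C:9]#[N:6]>>COC[C:9]1=[N:6][N:7]=[N:5][C@H:2]1C`. The step drawn here, read from left to right, is a 1,3-dipolar cycloaddition of a diazo compound to a nitrile. In the drawing, C2 carries a methyl group and one hydrogen, C9 carries the methoxymethyl group, N5 bears the positive formal charge and N7 the negative one. Two bonds form, C2-C9 and N7-N6, and these close the ring. C2-N5 drops to a single bond. C9-N6 is drawn triple on the left and double on the right.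

Three things are open. How high is the saddle point of this step? From which minimum is that height counted? How does the figure change when the structures stay the same and the level of theory changes?

For the answer, unless something else is named, an energy here is an electronic energy at ωB97M-V/def2-TZVP on geometries from B3LYP-D3(BJ)/def2-SVP in the gas phase, and a barrier is counted from the separated molecules. On that convention the step has a 15.4 kcal/mol barrier in electronic energy above the separated molecules at ωB97M-V/def2-TZVP//B3LYP-D3(BJ)/def2-SVP in the gas phase.

The separated molecules are one starting point. The complex of the two partners, at the reactant end of the path, is another. From that minimum the same saddle point has an 18.8 kcal/mol barrier in electronic energy above the complex of the two partners at ωB97M-V/def2-TZVP//B3LYP-D3(BJ)/def2-SVP in the gas phase. How far apart do the two zeros lie at the level that supplied the geometries? Counted from the complex of the two partners the barrier in electronic energy at B3LYP-D3(BJ)/def2-SVP in the gas phase is 5.4 kcal/mol higher than counted from the separated molecules. Keep basis-set superposition in mind: with a double-zeta basis, partners that sit close use each other's basis functions, so the complex and the saddle point both come out a few kcal/mol too low relative to the separated molecules.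

Now the level of theory, with the structures left untouched. With the saddle point and the minima on both sides kept as optimised at B3LYP-D3(BJ)/def2-SVP, the barrier in electronic energy above the separated molecules in the gas phase comes to 11.6 kcal/mol at B3LYP-D3(BJ)/def2-SVP, 13.0 kcal/mol at M06-2X/6-31G(d), 12.9 kcal/mol at PBE0-D3(BJ)/def2-TZVP, 14.7 kcal/mol at ωB97X-D/6-311+G(d,p) and 15.4 kcal/mol at ωB97M-V/def2-TZVP. Each of these can be set against the level of the geometries. In electronic energy in the gas phase, the change from B3LYP-D3(BJ)/def2-SVP to M06-2X/6-31G(d)//B3LYP-D3(BJ)/def2-SVP raises the barrier, counted from the separated molecules, by 1.4 kcal/mol. Next, in electronic energy in the gas phase, the change from B3LYP-D3(BJ)/def2-SVP to PBE0-D3(BJ)/def2-TZVP//B3LYP-D3(BJ)/def2-SVP raises the barrier, counted from the separated molecules, by 1.3 kcal/mol. Finally, in electronic energy in the gas phase, the change from B3LYP-D3(BJ)/def2-SVP to ωB97X-D/6-311+G(d,p)//B3LYP-D3(BJ)/def2-SVP raises the barrier, counted from the separated molecules, by 3.1 kcal/mol.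

Where does the step lead? Its end is the neutral ring `COCC1=NN=N[C@H]1C`. The step shows a -15.9 kcal/mol reaction energy in electronic energy between the minima at the two ends of the path at ωB97M-V/def2-TZVP//B3LYP-D3(BJ)/def2-SVP in the gas phase. The same path shows a -10.4 kcal/mol reaction energy in electronic energy between the minima at the two ends of the path at B3LYP-D3(BJ)/def2-SVP in the gas phase.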